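We begin at the reactant end of the path, with the two molecules as drawn, and we write the whole step across the top of the board: `c1cc(C2OCCO2)c[n:2]c1.C[C:6](=[O:3])[O:1][OH:8]>>c1cc(C2OCCO2)c[n+:2]([O-:8])c1.C[C:6]([OH:3])=[O:1]`. As drawn, from left to right, this step is an oxidation of a pyridine at nitrogen to its N-oxide by a peracid.

Let us read the left side. One molecule is a six-membered ring with one nitrogen in it, and that ring carries a five-membered ring with two oxygens. The nitrogen of the six-membered ring is N2, and as drawn it carries no oxygen. In the other molecule, C6 holds a methyl group, is doubly bonded to O3 and singly bonded to O1; O1 is joined to O8, and O8 holds H8.

Now the right side. N2 carries O8, with a plus charge on N2 and a minus charge on O8. The former H8 is bonded to O3, and C6 is doubly bonded to O1 and singly bonded to O3. So two bonds form, N2-O8 and H8-O3, and two break, O8-H8 and O8-O1. O1-C6 rises to a double bond, and C6-O3 drops to a single bond. O8 passes from one molecule to the other, and H8 passes from O8 to O3.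

That leaves open how high the climb is, where along it the transition state stands, and in what order these four bonds move. We need two conventions on the board for those matters. The level is B3LYP-D3(BJ)/def2-SVP in the gas phase and the energies are given in electronic energy, unless something else is named; a barrier is counted from the complex of the two partners. Bond orders are Wiberg bond orders in the IAO basis.

On the climb our eyes go to N2 and O8, and to O8-O1 as well. 26% into the stretch of the path in which the bonds change, the electronic energy at B3LYP-D3(BJ)/def2-SVP in the gas phase stands at 25.5 kcal/mol above the complex of the two partners; N2-O8 is 1.96 Å long (bond order 0.30), H8-O3 is 1.65 Å long (0.14), O8-H8 is 1.00 Å long (0.72), O8-O1 is 1.73 Å long (0.64).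

Where does the transition state lie? The transition state comes at 45% of the stretch of the path in which the bonds change. How high does it stand? The calculation gives a barrier in electronic energy above the complex of the two partners at B3LYP-D3(BJ)/def2-SVP in the gas phase that comes to 27.3 kcal/mol. Next to it we write a barrier in electronic energy above the complex of the two partners at ωB97M-V/def2-TZVP//B3LYP-D3(BJ)/def2-SVP in the gas phase that comes to 32.0 kcal/mol.

And by the bond changes themselves, how far along is it? Judged by how far the bond changes have come at the transition state, 30% on average (under 40% early, over 60% late), the transition state is early; the per cent of the stretch says where it lies on the way, which is another measure. Of the two bonds that break, which has come further at the transition state? At the transition state, O8-O1 is further along than O8-H8.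

Do the bonds change together or one after the other? Along the path O8-H8 lags behind O8-O1, and along the path H8-O3 lags behind N2-O8. Four marks go on the board for these bonds. O8-O1 reaches half of its change at 41% of the stretch of the path in which the bonds change, and N2-O8 reaches half of its change at 58% of that stretch. H8-O3 reaches half of its change at 82% of that stretch, and O8-H8 reaches half of its change at 88% of that stretch.

Now our eyes go to H8 and its two neighbours, O8 and O3. 100% into the stretch of the path in which the bonds change, the electronic energy at B3LYP-D3(BJ)/def2-SVP in the gas phase stands at 4.7 kcal/mol below the complex of the two partners; N2-O8 is 1.38 Å long (bond order 1.14), H8-O3 is 1.04 Å long (0.65), O8-H8 is 1.51 Å long (0.20), O8-O1 is 2.31 Å long (0.02).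

At 100% of that stretch the path is not yet at its end: the energy there lies 23.2 kcal/mol above the minimum at the product end of the path. For the step as a whole the calculation finds a -27.9 kcal/mol reaction energy in electronic energy between the minima at the two ends of the path at B3LYP-D3(BJ)/def2-SVP in the gas phase.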